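`O=C1CC[N+:1](=[CH2:2])[N-:4]1.CCOC[C:3]#[CH:5]`

Two bonds have to form in this case, C2-C5 and N4-C3, and no bond is drawn as breaking. C2-N1, a double bond on the left of the drawing, drops to a single bond on the right, and C5-C3, a triple bond on the left, stands as a double bond on the right. The step as drawn is `O=C1CC[N+:1](=[CH2:2])[N-:4]1.CCOC[C:3]#[CH:5]>>CCOC[C:3]1=[CH:5][CH2:2][N:1]2CCC(=O)[N:4]21`. The step drawn here, read from left to right, is a 1,3-dipolar cycloaddition of an azomethine imine to an alkyne.

In the reactant with the ring, N1 carries the positive formal charge and the methylene carbon C2, and its ring neighbour N4 carries the negative formal charge and is bonded to the carbonyl carbon. That reactant holds a five-membered ring with a carbonyl group. In the alkyne, C3 bears the ethoxymethyl group and C5 bears a single hydrogen. The drawing therefore joins the methylene carbon to the hydrogen-bearing alkyne carbon, and the negatively charged nitrogen to the substituted one. The product as drawn holds two five-membered rings that share a nitrogen-nitrogen bond, and it shows no formal charges.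

From here on, unless the sentence names something else, read every energy as electronic energy at B3LYP-D3(BJ)/def2-SVP in the gas phase and every barrier as measured from the complex of the two partners. The bond orders are of Wiberg's kind, in the IAO basis. The pairs of atoms to watch along the path are C2 with C5 and N4 with C3. 3% of the way along the stretch of the path in which the bonds change, the electronic energy at B3LYP-D3(BJ)/def2-SVP in the gas phase lies 5.8 kcal/mol above the complex of the two partners; C2-C5 measures 2.62 Å (bond order 0.07), N4-C3 measures 2.67 Å (0.05).

Where does the transition state lie? The transition state lies at 32% of the stretch of the path in which the bonds change. How high is it? The calculation gives an 11.9 kcal/mol barrier at B3LYP-D3(BJ)/def2-SVP in the gas phase, in electronic energy, above the complex of the two partners. Beside it stands a 15.7 kcal/mol barrier at ωB97M-V/def2-TZVP//B3LYP-D3(BJ)/def2-SVP in the gas phase, in electronic energy, above the complex of the two partners.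

How far have the two forming bonds come at that saddle point? The two forming bonds have made 27% of their change in bond order at the transition state, on average: by that measure (under 40% early, over 60% late) it is early; where it lies on the way, in per cent of the stretch, is another measure. Which of the two has come further there? At the transition state, C2-C5 is further along than N4-C3. Do the two new bonds change together or one after the other? Along the path C2-C5 changes before N4-C3. How far apart on the path do their changes lie? C2-C5 reaches half of its change at 40% of the stretch of the path in which the bonds change, and N4-C3 reaches half of its change at 63% of that stretch. Along the path the bonds change in one stage.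

The two bonds to read once more are C2-C5 and N4-C3. 99% of the way along the stretch of the path in which the bonds change, the electronic energy at B3LYP-D3(BJ)/def2-SVP in the gas phase lies 39.2 kcal/mol below the complex of the two partners; C2-C5 measures 1.53 Å (bond order 1.00), N4-C3 measures 1.51 Å (0.97). At 99% of that stretch the path is not yet at its end: the energy there lies 14.6 kcal/mol above the minimum at the product end of the path. The step as a whole comes out with a reaction energy of -53.8 kcal/mol at B3LYP-D3(BJ)/def2-SVP in the gas phase, in electronic energy, between the minima at the two ends of the path.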